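`[H]/N=[CH:6]\[N:7](C)/[C:8](O)=[CH:4]\C`

The bonds in this reaction change inside a ring of four atoms: C6, N7, C8 and C4. The reaction as drawn is `[H]/N=[CH:6]\[N:7](C)/[C:8](O)=[CH:4]\C>>[H]/N=[CH:6]\[CH:4](C)/[C:8](O)=[N:7]/C`. On the left, C6 carries its hydrogen and a double bond to the imine nitrogen, and its third bond goes to N7. N7 also holds a methyl group and is joined to C8. C8 bears the hydroxyl group and a double bond to C4, and C4 carries a hydrogen and the second methyl group. On the right, C6 hangs on C4 and keeps its hydrogen and its imine nitrogen. N7 now has two neighbours, C8 and its methyl group, and C4 has four: C6, C8, its hydrogen and its methyl group. So C6 moves from one end of the chain N7, C8, C4 to the other end, and the hydroxyl group stays on C8 throughout. The imine double bond at C6 stands in both drawings and is left out of the changes. One bond forms, C6-C4, and one breaks, N7-C6. N7-C8 rises to a double bond and C8-C4 drops to a single bond.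

The plain questions for anyone planning with this shift are where on the path the transition state lies and how high the barrier stands. What follows is electronic energy at B3LYP-D3(BJ)/def2-SVP in the gas phase wherever nothing else is named, with each barrier counted from the minimum at the reactant end of the path. By bond order is meant the Wiberg bond order in the IAO basis, by charge the IAO charge.

Take the two bonds that carry the move, C6-C4 and N7-C6. At 25% of the stretch of the path in which the bonds change the electronic energy at B3LYP-D3(BJ)/def2-SVP in the gas phase is 24.7 kcal/mol above the minimum at the reactant end of the path, with C6-C4 at 2.57 Å (bond order 0.06), N7-C6 at 1.44 Å (0.99).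

Where does the transition state lie? The transition state comes at 61% of the stretch of the path in which the bonds change, and judged by how far the bond changes have come, the transition state is central.

What do C6-C4 and N7-C6 look like at that point? At 61% of the stretch of the path in which the bonds change the electronic energy at B3LYP-D3(BJ)/def2-SVP in the gas phase is 54.0 kcal/mol above the minimum at the reactant end of the path, with C6-C4 at 1.91 Å (bond order 0.55), N7-C6 at 1.59 Å (0.73).

How high is the barrier? The calculation finds a 54.0 kcal/mol barrier in electronic energy above the minimum at the reactant end of the path at B3LYP-D3(BJ)/def2-SVP in the gas phase. Beside it stands a 53.6 kcal/mol barrier in electronic energy above the minimum at the reactant end of the path at ωB97M-V/def2-TZVP//B3LYP-D3(BJ)/def2-SVP in the gas phase. The path runs in one stage.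

Look again at C6-C4 and N7-C6. At 100% of the stretch of the path in which the bonds change the electronic energy at B3LYP-D3(BJ)/def2-SVP in the gas phase is 22.3 kcal/mol above the minimum at the reactant end of the path, with C6-C4 at 1.56 Å (bond order 0.95), N7-C6 at 2.22 Å (0.08). The point at 100% of that stretch is not the path's end: its energy stands 23.8 kcal/mol above the minimum at the product end of the path. In the calculation the reaction has a reaction energy in electronic energy between the minima at the two ends of the path at B3LYP-D3(BJ)/def2-SVP in the gas phase that comes to -1.5 kcal/mol.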